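Which bonds change in `C[O:7][C:8][CH2:1]c1cccc(C(F)(F)F)c1>>C[O:7]/[CH:8]=[CH:1]\c1cccc(C(F)(F)F)c1`, how far does the barrier of this step differ between two kinds of calculation, and what is to be allowed for on a next step of its class?

H1-C8 has to be made and H1-C1 has to be broken. As drawn, from left to right, this step is a 1,2-shift of hydrogen in a singlet carbene. One bond forms, one breaks, and the carbon skeleton stays whole: C1 and C8 remain neighbours.

The reactant is a neutral molecule with no formal charge on any atom. Its carbene centre is C8, which as drawn has two neighbours and no hydrogen: O7 on one side and C1 on the other. O7 belongs to a methoxy group, whose methyl carbon carries no label and takes no part in the changes as drawn. C1 is a methylene carbon: it bears H1, a second hydrogen that stays in place, and a benzene ring, and a single bond joins it to C8. The ring carries a trifluoromethyl group meta to C1, and that group and all six ring carbons appear unchanged on both sides of the arrow. O7 stands on C8 by a single line in both drawings. One atom changes its place: H1 passes from C1 to the neighbouring C8.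

The product is an isomer of the reactant, an enol ether, in which C1-C8 rises to a double bond. C8 now bears the former H1 and O7, C1 bears its remaining hydrogen and the ring, and the methoxy group and the ring stand cis across the new double bond as drawn.

On geometries from B3LYP-D3(BJ)/def2-SVP throughout: electronic energies in the gas phase, with barriers from the reactant at its lowest located minimum. The barrier of this step: 23.2 kcal/mol at B3LYP-D3(BJ)/def2-SVP; 24.8 kcal/mol at B3LYP-D3(BJ)/def2-TZVP; the move, +1.6 kcal/mol. The 117 steps of its class computed alike show +1.0 kcal/mol in the median for that change, eight of ten between +0.3 kcal/mol and +1.8 kcal/mol: this step lies inside that span. A next step of this class computed alike: its barrier at B3LYP-D3(BJ)/def2-SVP plus the class's median, give or take 0.8 kcal/mol, is what to expect at B3LYP-D3(BJ)/def2-TZVP: it held in eight of ten or more of these steps. For this step too the sum came within the allowance: 24.2 kcal/mol, 0.6 kcal/mol from its barrier at B3LYP-D3(BJ)/def2-TZVP; with nothing added the two barriers lie 1.6 kcal/mol apart; this step is itself among the 117 steps counted.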